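A: Read the reactant `C=[C:9]1N[C:4]1(N)[CH2:5]C` as drawn. There is a three-membered ring made of C9, a nitrogen and C4. C9 carries an exocyclic methylene group. C4 carries an amino group and an ethyl group, and C5 is the methylene carbon of that ethyl group, with H5 on it.

B: And the product?

A: The product `C=[CH:9]N/[C:4](N)=[CH:5]/C` is an open chain. The nitrogen that sat in the ring joins a vinyl group to a carbon that bears the amino group and a double bond to C5.

B: Then list the changes.

A: C4-C9 breaks, which opens the ring. C5-H5 breaks. C9-H5 forms. C4-C5 rises to a double bond. The reacting atoms C4, C5, H5 and C9 make a ring of four atoms at the transition state.

B: What would one expect from the structures alone?

A: The forecaster reasoned that the small ring with its exocyclic double bond should be eager to open. It thought that the lone pair of the ring nitrogen could feed into C9 as the ring bond stretches, and that the amino group would steady positive charge at C4. The ring cleavage was therefore expected to run ahead of the loss of H5 from C5. The forecaster pictured a ring bond stretched to the point of being essentially broken, and it expected the bond from C5 to H5 to be only moderately stretched.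

B: And the cost?

A: The forecaster judged a hydrogen shift through four centres to be intrinsically costly. It thought that an alkyl carbon would offer H5 no special acidity, so the barrier was expected to remain considerable despite the relief from ring opening.

B: Now the saddle point. What are the distances?

A: The calculation gives lengths of 1.30 Å for C5-H5 and 2.29 Å for C4-C9 and 1.67 Å for C9-H5 at the transition state.

B: How do the two guessed distances compare?

A: On the bond from carbon to hydrogen: the forecast of 1.35 Å for C5-H5 is 0.05 Å longer than the calculated value and counts as a hit. On the ring bond: the forecast of 2.25 Å for C4-C9 is 0.04 Å shorter than the calculated value and counts as a hit.

B: Distances of different kinds of bond are awkward to set side by side. Is there a common scale?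

A: Yes; by bond order is meant the Wiberg bond order in the IAO basis, by charge the IAO charge, at B3LYP-D3(BJ)/def2-SVP on the data set's geometries. On that scale the calculation gives a bond order of 0.16 for C4-C9 at the transition state and a bond order of 0.54 for C5-H5.

B: And as shares of each bond's change?

A: On how far each has come: C4-C9 has made 83% of its change in bond order, and C5-H5 has made 42% of its change in bond order. On these two bonds: the blind forecast that C4-C9 would be further along than C5-H5 at the transition state holds: C4-C9 is further along than C5-H5 at the transition state.

B: What of the new bond to H5?

A: The calculation gives a bond order of 0.35 for C9-H5 at the transition state, and C9-H5 has made 38% of its change in bond order. C4-C9 is further along than C9-H5 at the transition state.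

B: Does C4-C5 show anything at the saddle point?

A: The calculation gives a bond order of 1.23 for C4-C5 at the transition state.

B: The forecaster spoke of charge at C4. What do the charges say?

A: At the two atoms of the ring bond the calculation gives a charge of 0.30 e on C4 and a charge of -0.20 e on C9.

B: Which side does the saddle point look like overall?

A: On average the three forming and breaking bonds stand at 55% of their change in bond order, and the transition state is central.

B: Then the energies. State the convention.

A: In what comes next, energies are given in electronic energy at B3LYP-D3/TZVP in the gas phase, unless something else is named, and a barrier is counted from the reactant as the data set optimised it on its own. The RGD1 data set reports no path followed from this saddle point at a DFT level; it assigned the saddle point to this reaction with a trained classifier; the energies, at B3LYP-D3/TZVP, are the set's own, and the bond orders and charges are ours, at B3LYP-D3(BJ)/def2-SVP on the set's geometries. The data set lists this step in the opposite direction: the side told here as the reactant is the one that it lists as the product, and the barrier told here is counted from the data set's own energies of the saddle point and of that side.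

B: How high is the barrier?

A: The calculation gives a barrier in electronic energy at B3LYP-D3/TZVP in the gas phase (above the reactant as the data set optimised it on its own) that comes to 52.3 kcal/mol. On the barrier: the blind forecast of 38.0 kcal/mol for the barrier in electronic energy at B3LYP-D3/TZVP in the gas phase (above the reactant as the data set optimised it on its own) lies 14.3 kcal/mol under the calculated value.

B: How do the two sides compare?

A: The calculation gives a -23.6 kcal/mol reaction energy in electronic energy at B3LYP-D3/TZVP in the gas phase (between the molecules of the two sides, each as the data set optimised it on its own).

B: And the way back?

A: For the back reaction the calculation gives a 75.9 kcal/mol reverse barrier in electronic energy at B3LYP-D3/TZVP in the gas phase (above the product as the data set optimised it on its own).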